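The question is what "the barrier" of the step below comes to, and how many numbers can carry that name for one saddle point.

In `O=c1o[cH:1][cH:5][cH:6][c:9]1Cl.c1coc([C:2]#[CH:8])n1>>O=C1O[C@H:1]2[CH:5]=[CH:6][C@:9]1(Cl)[C:2](c1ncco1)=[CH:8]2`, the reacting carbon C9 carries the chlorine atom and stands next to the ring carbonyl carbon, while the reacting carbon C1 carries a hydrogen atom and is bonded to the ring oxygen. The partner is a terminal alkyne. Its carbon C2 carries a five-membered ring with one oxygen and one nitrogen, attached through the ring carbon that lies between these two atoms, and its carbon C8 carries hydrogen. The drawing pairs these ends: C9-C2 forms and C1-C8 forms, so two bonds form and a bridged ring system results. The pyrone ring has six atoms. In the product, C9-C6 and C5-C1 drop to single bonds and C6-C5 rises to a double bond. C2-C8 is drawn triple on the left and double on the right. The carbonyl carbon and the ring oxygen stay in place and now form a bridge between C1 and C9.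

The step drawn here, read from left to right, is a Diels-Alder reaction of a 2-pyrone with an alkyne.

Four things stay open. How high does the saddle point stand above the separated molecules? How far does that number move when other levels are applied to the same structures? What does a continuum solvent do to it? Where does the step end?

A barrier needs a convention before it can be a number. What follows is electronic energy at ωB97M-V/def2-TZVP on geometries from B3LYP-D3(BJ)/def2-SVP in the gas phase wherever nothing else is named, with each barrier counted from the separated molecules. The step then has a barrier in electronic energy above the separated molecules at ωB97M-V/def2-TZVP//B3LYP-D3(BJ)/def2-SVP in the gas phase that comes to 22.1 kcal/mol.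

Other levels can now be applied to the very same structures. With the saddle point and the minima on both sides kept as optimised at B3LYP-D3(BJ)/def2-SVP, the barrier in electronic energy above the separated molecules in the gas phase comes to 14.9 kcal/mol at B3LYP-D3(BJ)/def2-SVP, 22.3 kcal/mol at M06-2X/def2-TZVP, 12.9 kcal/mol at PBE0-D3(BJ)/def2-SVP and 22.1 kcal/mol at ωB97M-V/def2-TZVP. Two of these can be set against the level that produced the geometries. Going from B3LYP-D3(BJ)/def2-SVP to M06-2X/def2-TZVP//B3LYP-D3(BJ)/def2-SVP, in electronic energy in the gas phase, raises the barrier, counted from the separated molecules, by 7.4 kcal/mol. The second comparison starts from the same geometries: going from B3LYP-D3(BJ)/def2-SVP to PBE0-D3(BJ)/def2-SVP//B3LYP-D3(BJ)/def2-SVP, in electronic energy in the gas phase, lowers the barrier, counted from the separated molecules, by 2.0 kcal/mol.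

The medium is the last variable. Going from the gas phase to a conductor-like polarizable continuum model of acetonitrile at B3LYP-D3(BJ)/def2-SVP, in electronic energy, moves the barrier, counted from the separated molecules, by 0.4 kcal/mol, which counts as about the same. A second treatment stands beside it. Going from the gas phase to the SMD (solvation model based on density) continuum model of acetonitrile at B3LYP-D3(BJ)/def2-SVP, in electronic energy, moves the barrier, counted from the separated molecules, by 0.4 kcal/mol, which counts as about the same. The same two kinds of model can be tried on another solvent. Going from the gas phase to a conductor-like polarizable continuum model of toluene at B3LYP-D3(BJ)/def2-SVP, in electronic energy, moves the barrier, counted from the separated molecules, by 0.3 kcal/mol, which counts as about the same. The remaining model completes the set. Going from the gas phase to the SMD (solvation model based on density) continuum model of toluene at B3LYP-D3(BJ)/def2-SVP, in electronic energy, moves the barrier, counted from the separated molecules, by 0.1 kcal/mol, which counts as about the same.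

The path ends at `O=C1O[C@H]2C=C[C@]1(Cl)C(c1ncco1)=C2`. It has a reaction energy in electronic energy between the minima at the two ends of the path at B3LYP-D3(BJ)/def2-SVP in the gas phase that comes to -26.9 kcal/mol. It also has a reaction energy in electronic energy between the minima at the two ends of the path at ωB97M-V/def2-TZVP//B3LYP-D3(BJ)/def2-SVP in the gas phase that comes to -31.6 kcal/mol.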